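`[CH2:7]=[NH+:4][CH2-:3].Fc1c(F)c(F)c([C:5]#[CH:8])c(F)c1F>>Fc1c(F)c(F)c([C:5]2=[CH:8][CH2:7][NH:4][CH2:3]2)c(F)c1F`

`[CH2:7]=[NH+:4][CH2-:3].Clc1cccc([C:5]#[CH:8])c1>>Clc1cccc([C:5]2=[CH:8][CH2:7][NH:4][CH2:3]2)c1`

The two reactions shown share their class: either one, taken from left to right as drawn, is a 1,3-dipolar cycloaddition of an azomethine ylide to an alkyne.

The left-hand side of the pentafluorophenyl member and that of the 3-chlorophenyl member hold the same azomethine ylide, a three-atom chain in which C7 is doubly bonded to N4, N4 bears a hydrogen and a formal positive charge, and C3 bears a formal negative charge. Beside it, each left-hand side holds a terminal alkyne: C5 and C8 share a triple bond, C8 carries a hydrogen, and C5 carries a substituted phenyl ring. On the right-hand side of each reaction stands one neutral molecule, built on a five-membered ring of C3, N4, C7, C8 and C5. Two bonds are present there that the left-hand side lacks: C7-C8 and C3-C5. The double bond C7-N4 drops to a single bond, and C8-C5, triple on the left, is a double bond on the right; the formal charges on N4 and C3 are gone. The one group that is changed is the group on C5. In the pentafluorophenyl member it is a phenyl ring with a fluorine on each of the five carbons beyond the one bound to C5; in the 3-chlorophenyl member it is a phenyl ring with one chlorine, on the carbon two atoms along the ring from the one bound to C5. On both sides of each reaction this ring is bound directly to C5, an atom whose bonds change, and the fluorines and the chlorine stand further off, on the ring.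

Reactants and products keep the structures optimised at B3LYP-D3(BJ)/def2-SVP, at whichever level their energy is computed; both reaction energies are defined alike: the difference between the separate, relaxed molecules of the two sides, with the left-hand side subtracted; lower means further towards the negative; at 1.0 kcal/mol or less apart, two reaction energies are too close to call; the reaction energies compared are electronic ones, for the gas phase.

Taken at B3LYP-D3(BJ)/def2-SVP, the reaction energy is -85.2 kcal/mol in the pentafluorophenyl member's case and -83.7 kcal/mol in the 3-chlorophenyl member's: the pentafluorophenyl member is lower in reaction energy by 1.5 kcal/mol.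

At ωB97M-V/def2-TZVP the reaction energy of the pentafluorophenyl member is -88.8 kcal/mol and that of the 3-chlorophenyl member -87.9 kcal/mol; neither is named as the lower, since 0.9 kcal/mol is too close to call.

Run the 3-chlorophenyl member's reaction forwards and the pentafluorophenyl member's backwards, on paper: the energy of that exchange is the 3-chlorophenyl member's reaction energy less the pentafluorophenyl member's.

The step from B3LYP-D3(BJ)/def2-SVP to ωB97M-V/def2-TZVP changes the reaction energy of the pentafluorophenyl member by -3.6 kcal/mol and that of the 3-chlorophenyl member by -4.2 kcal/mol; the difference reads +1.5 kcal/mol at B3LYP-D3(BJ)/def2-SVP and +0.9 kcal/mol at ωB97M-V/def2-TZVP and so changes by 0.6 kcal/mol.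

In this class, where 545 pairs of 374 reactions are counted, the median sizes are 3.6 kcal/mol for the shift of a reaction energy and 0.8 kcal/mol for the change of a difference; in eight pairs out of ten the change stays at 1.9 kcal/mol or less; a lower member is named at B3LYP-D3(BJ)/def2-SVP in 468 pairs; at ωB97M-V/def2-TZVP that member stays lower in 447, gives way in none, and the call is too close in 21; that count includes this pair.

Given a further pair from this class, the difference at B3LYP-D3(BJ)/def2-SVP serves as the estimate at ωB97M-V/def2-TZVP, to within 1.9 kcal/mol eight times out of ten; the ranking is kept in 447 of 468 ranked pairs; for a single reaction energy the median shift is 3.6 kcal/mol, two times the difference's 0.8 kcal/mol or more; what is measured is the change of level, not the error of either level.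

Held against that rule, this pair's difference changes by 0.6 kcal/mol, within the rule's 1.9 kcal/mol; the ranking that can be given at B3LYP-D3(BJ)/def2-SVP, with the pentafluorophenyl member lower, is too close to call at ωB97M-V/def2-TZVP.

How often such an estimate holds was counted on some computed cases of the class; for further cases it may hold less often.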